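We start with `O=C(OC(C)(C)C)N[N:2](c1nc(C#N)ncc1Br)[CH:3]1[CH2:7][CH2:6][CH2:4][CH2:5][CH2:1]1`, and we walk in from the tert-butyl end. The tert-butyl group sits on an oxygen, that oxygen sits on a carbonyl carbon, and the carbonyl carbon sits on a nitrogen bearing a hydrogen. That nitrogen is bonded to N2, the branching point of the drawing. N2 carries a pyrimidine ring, and on that ring a bromine stands on the carbon beside the attachment carbon, while a cyano group stands on the carbon between the ring nitrogens. N2 also carries the saturated ring at C3. We trace this ring as C3-C1-C5-C4-C6-C7, and a bond from C7 back to C3 completes it. Every ring carbon apart from C3 carries only hydrogens. What happens here is a cyclohexane ring passing out of its chair. We follow this motion along a single computed path. The origin of the structures and energies is a neural network potential named OrbMol v2. The drawing leaves several things open, and we put them on the board as questions. Where does N2 stand on C3 before anything moves? In the chair, N2 on C3 is equatorial. What shape does the ring reach at the end of the step? A chair stands at the start and a twist-boat at the end. How deep is the pucker at each point along the way? The ring's puckering amplitude goes from 0.58 Å in the chair to 0.59 Å in the transition state and to 0.79 Å in the twist-boat. The potential imitates ωB97M-V in def2-TZVPD. What does the whole motion cost? Gas-phase electronic energy is meant, counted from the first minimum, unless said otherwise. The climb costs an 11.4 kcal/mol barrier in electronic energy, and beside it we write a barrier of 11.4 kcal/mol in free energy at 298 K, low modes after Grimme. The barrier is that of a single initial conformer. The step ends 6.0 kcal/mol above its start in electronic energy. The free energy of the step at 298 K comes to 5.9 kcal/mol. From the top of the climb we also read a barrier of 5.4 kcal/mol in electronic energy for the way back. The step stops short of the inverted chair, which was not calculated.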